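Student: How would somebody who sees only the structures size up this shift of the hydroperoxy group, and how does the calculation answer, item by item?

Tutor: Let us begin where the forecaster began. On seeing `C/[CH:3]=[C:1](/N)[C:5](=O)[O:9]O` beside `C[CH:3]([O:9]O)[C:1](N)=[C:5]=O`, the forecaster thought of a migration of the hydroperoxy group across a frame of three carbon atoms. The drawn structures say what must happen. O9 is bonded to the carbonyl carbon C5 in the reactant and to the methyl-bearing carbon C3 in the product. The bond C5-O9 breaks and the bond C3-O9 forms. C1, which carries the amino group, lies between C3 and C5. With labels the step reads `C/[CH:3]=[C:1](/N)[C:5](=O)[O:9]O>>C[CH:3]([O:9]O)[C:1](N)=[C:5]=O`.

The forecaster reasoned that a closed arrangement of C3, C1, C5 and O9 would be awkward in geometry and in its electrons, so that the climb should be costly. It expected the substituents to soften this. The amino group on C1 was thought to push electron density toward C3, and the forecaster argued, mistakenly, that the same group would steady the ketene fragment as it develops, when in fact an amino group destabilises a ketene. The forecaster judged the peroxide oxygen a good leaving group from an acyl carbon. It expected the methyl group to support any positive character at C3. On balance the forecaster pictured a largely ionic migration, and it guessed a barrier below that of an unsubstituted shift of this kind. For the geometry, the forecaster expected both partial bonds to be long and alike in length. It reasoned that making and breaking would both stand about midway, so that the transition state should be central.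

Now to the calculation, starting with the geometry. At the saddle point the reacting atoms form a ring of four atoms. The bond that forms comes out as C3-O9 measuring 1.95 Å at the transition state, and in the product minimum the same pair of atoms shows C3-O9 measuring 1.42 Å at the product end of the path. For this distance, the blind forecast of 2.05 Å for C3-O9 at the transition state came out 0.10 Å too long, which counts as a hit. The bond that breaks starts as C5-O9 measuring 1.37 Å at the reactant end of the path. The optimised saddle point has C5-O9 measuring 1.70 Å at the transition state. The forecast of 1.95 Å for C5-O9 came out 0.25 Å too long.

Next comes the question of how far the bonds have changed, and one convention is needed here: the bond orders are of Wiberg's kind, in the IAO basis and the charges are IAO charges, at B3LYP-D3(BJ)/def2-SVP. By that count C3-O9 stands at 43% of its change in bond order at the transition state, and C5-O9 stands at 46% of its change in bond order. The carbon frame shows a bond order of 1.18 for C1-C3 and a bond order of 1.37 for C5-C1. The whole event has a synchronicity of 0.97 at the transition state, and along the path C3-O9 and C5-O9 change together. As for where the saddle point lies on the path, the blind forecast that the transition state would be central holds: the transition state is central.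

What remains is the energy, and again a convention stands in front: barriers are counted from the minimum at the reactant end of the path; unless something else is named they are given in electronic energy, in the gas phase, at ωB97M-V/def2-TZVP//B3LYP-D3(BJ)/def2-SVP. The two minima are separated by a reaction energy in electronic energy between the minima at the two ends of the path at ωB97M-V/def2-TZVP//B3LYP-D3(BJ)/def2-SVP in the gas phase that comes to 20.1 kcal/mol. The climb to the four-atom ring is a barrier of 61.5 kcal/mol in electronic energy above the minimum at the reactant end of the path at ωB97M-V/def2-TZVP//B3LYP-D3(BJ)/def2-SVP in the gas phase. Set against that number, the blind forecast of 38.0 kcal/mol for the barrier in electronic energy above the minimum at the reactant end of the path at ωB97M-V/def2-TZVP//B3LYP-D3(BJ)/def2-SVP in the gas phase came out 23.5 kcal/mol too low.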